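`CO[c:8]1[cH:5][cH:7]c(=O)o[cH:1]1.C[C:4]#[C:3]C(F)(F)F`

What happens to the barrier of this ring-forming reaction when the group on C3 of the alkyne is trifluoromethyl in place of methoxy?

Start with what is drawn: `CO[c:8]1[cH:5][cH:7]c(=O)o[cH:1]1.C[C:4]#[C:3]C(F)(F)F>>CO[C:8]1=[CH:5][C@H:7]2C(=O)O[C@@H:1]1[C:3](C(F)(F)F)=[C:4]2C`. In the ring partner, `CO[c:8]1[cH:5][cH:7]c(=O)o[cH:1]1`, C1 carries the ring oxygen and stands next to C8, and C8 bears a methoxy group. C7 stands next to the carbonyl carbon, with C5 between it and C8. The alkyne partner has a methyl group on C4 and the varied group on C3. The trifluoromethyl member uses `C[C:4]#[C:3]C(F)(F)F`, and the methoxy member uses `C[C:4]#[C:3]OC`. The two new bonds are C7-C4 and C1-C3. The one change sits directly on C3, an atom that gains a bond, and C4 is its neighbour.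

The forecaster reasoned that the methoxy group on C8 would make the ring electron-rich. It reasoned that such a ring should react fastest with an electron-poor alkyne. The forecaster expected the trifluoromethyl group to pull down the alkyne's empty orbital and tighten the orbital match. It argued that a methoxy group on the alkyne would raise the alkyne's orbitals and leave two electron-rich partners mismatched. The forecaster concluded that the trifluoromethyl member would have the lower barrier, and it guessed a definite size for the gap.

Energies are given in electronic energy at ωB97M-V/def2-TZVP//B3LYP-D3(BJ)/def2-SVP in the gas phase, unless something else is named, and a barrier is counted from the separated molecules. The blind forecast that the trifluoromethyl member would have the lower barrier holds: the barrier in electronic energy above the separated molecules at ωB97M-V/def2-TZVP//B3LYP-D3(BJ)/def2-SVP in the gas phase for the methoxy member, 22.9 kcal/mol, is higher than that for the trifluoromethyl member, 18.7 kcal/mol. On the size of the gap, the blind forecast of 7.0 kcal/mol for the gap by which the trifluoromethyl member would lie below the other, both barriers taken in electronic energy above the separated molecules at ωB97M-V/def2-TZVP//B3LYP-D3(BJ)/def2-SVP in the gas phase, came out 2.8 kcal/mol too large. Read from one member to the other, the barrier in electronic energy above the separated molecules at ωB97M-V/def2-TZVP//B3LYP-D3(BJ)/def2-SVP in the gas phase of the trifluoromethyl member lies 4.2 kcal/mol below that of the methoxy member. For a second look at the two barriers, the barrier in electronic energy above the separated molecules at B3LYP-D3(BJ)/def2-SVP in the gas phase for the methoxy member, 14.2 kcal/mol, and that for the trifluoromethyl member, 13.3 kcal/mol, are about the same.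

Now turn to the transition state of each member. Bond orders are Wiberg bond orders in the IAO basis and charges are IAO charges, at B3LYP-D3(BJ)/def2-SVP. Along the path, the transition state is early in both members. Take C1-C3, the bond on the changed atom, and its partner C7-C4: at the transition state of the methoxy member, C7-C4 is less advanced than C1-C3. The evenness of the two bonds has its own number: the synchronicity at the transition state of the methoxy member, 0.41, is smaller than that at the transition state of the trifluoromethyl member, 0.78. The two members are about the same in the mean share of their change in bond order that the two forming bonds have made, the charge on C7 and the charge on C1, all at the transition state. At the end of the step, the reaction energy in electronic energy between the separate, relaxed molecules of the two sides at ωB97M-V/def2-TZVP//B3LYP-D3(BJ)/def2-SVP in the gas phase for the trifluoromethyl member, -48.4 kcal/mol, is higher than that for the methoxy member, -50.6 kcal/mol.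

The atom that carries the change comes next: the charge on C3 at the transition state of the trifluoromethyl member, -0.15 e, is more negative than that at the transition state of the methoxy member, 0.10 e. Across the triple bond, the charge on C4 at the transition state of the methoxy member, -0.10 e, is more negative than that at the transition state of the trifluoromethyl member, 0.03 e. Does the charge on C4 go along with the barrier in this pair?

In this pair the lower barrier in electronic energy above the separated molecules at ωB97M-V/def2-TZVP//B3LYP-D3(BJ)/def2-SVP in the gas phase goes with the more positive charge on C4 at the transition state.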